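Look with me at what sits on the reacting atoms in the reaction as drawn: `[CH2:1]=[S+:2][O-:9].FC(F)(F)[C:8]#[CH:7]>>FC(F)(F)[C:8]1=[CH:7][CH2:1][S:2][O:9]1`. As drawn, from left to right, this step is a 1,3-dipolar cycloaddition of a sulfine (a thiocarbonyl oxide) to an alkyne. Start with the left-hand molecule. What do you see at its carbon? C1 is a methylene end: it bears two hydrogens and has a double bond to S2. S2 carries the formal plus charge, O9 is bonded to it and carries the formal minus charge, and this molecule has no further substituent. Now the alkyne. What distinguishes its two carbons? C7 bears one hydrogen, and C8 bears the trifluoromethyl group. Which atoms pair up? You can read that from the labels: C1 pairs with C7, and O9 pairs with C8. So two bonds form, C1-C7 and O9-C8. And what of the bonds already there? C1-S2 drops to a single bond. C7-C8 is drawn as a triple bond on the left and as a double bond on the right. S2 and O9 are drawn singly joined on both sides of the arrow. At the saddle point, the reacting atoms form a ring of five atoms. What is new in the product? It is a neutral five-membered ring, closed through the two new bonds, and its one double bond lies between C7 and C8. C8 now bears O9 as well as the trifluoromethyl group, C7 has its hydrogen and the new bond to C1, C1 has both its hydrogens, and S2 has two single bonds, to C1 and O9, and no formal charge. Counted from the separated molecules: electronic energies, gas phase, geometries from B3LYP-D3(BJ)/def2-SVP throughout. 15.8 kcal/mol at B3LYP/def2-SVP, 10.3 kcal/mol at B3LYP-D3(BJ)/def2-SVP: this step's barrier moves by -5.5 kcal/mol between the two. In its class, 511 steps computed alike, the same change comes to -8.9 kcal/mol in the median and to between -10.6 kcal/mol and -6.8 kcal/mol in eight of ten: this step lies over the upper end of that span. Add the class's median to a barrier at B3LYP/def2-SVP: in eight of ten or more of these steps the sum lay within 2.1 kcal/mol of the barrier at B3LYP-D3(BJ)/def2-SVP; on a next step of the class allow for as much. Held against this step: the sum, 6.9 kcal/mol, lies 3.4 kcal/mol from the barrier at B3LYP-D3(BJ)/def2-SVP, 10.3 kcal/mol: outside the allowance. Oxidised sulfur needs a larger basis than def2-SVP. On the same geometries the more reliable ωB97M-V/def2-TZVP gives this step a barrier of 19.9 kcal/mol.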